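`NC(=O)[N:5](O)[CH2:8][CH3:9]`

Let us put the bookkeeping on the board. C8-C9 breaks, C8-H8 breaks, and C9-H8 forms. Apart from C8-N5 rising to a double bond, that is all the drawing asks for, and it is an odd set of changes, so we go through it slowly.

Our starting molecule is `NC(=O)[N:5](O)[CH2:8][CH3:9]`. N5 carries three things: a hydroxyl group, the carbonyl carbon of the carbamoyl group, and the ethyl chain through C8. C8 in turn holds the methyl carbon C9 and the hydrogen H8. Now look at what leaves. H8 moves from C8 onto its neighbour C9, and C9 lets go of C8 in the same step, so the methyl group departs with H8 as methane, `[CH4:9]`. What stays is `[H]/[C-:8]=[N+:5](\O)C(N)=O`: C8 keeps a single hydrogen and a formal negative charge, N5 is drawn with a formal positive charge, and C8-N5 rises to a double bond in the drawing.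

At the saddle point the reacting atoms C8, C9 and H8 form a ring of three atoms. Two of its edges are being given up and one is being made.

The geometries, meaning the saddle point and the minima on both sides, come from B3LYP-D3(BJ)/def2-SVP. How high does this climb come out there? And how much does the number move when we keep those structures and ask the other two levels?

We need a convention here: barriers are counted from the minimum at the reactant end of the path; unless something else is named they are given in electronic energy, in the gas phase, at B3LYP-D3(BJ)/def2-SVP.

At the geometry's own level the calculation gives a barrier in electronic energy above the minimum at the reactant end of the path at B3LYP-D3(BJ)/def2-SVP in the gas phase that comes to 74.0 kcal/mol. For the other end of the path it gives a reaction energy in electronic energy between the minima at the two ends of the path at B3LYP-D3(BJ)/def2-SVP in the gas phase that comes to 45.6 kcal/mol.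

Now the single points, one level at a time. We take the next level and obtain a barrier in electronic energy above the minimum at the reactant end of the path at M06-2X/def2-TZVP//B3LYP-D3(BJ)/def2-SVP in the gas phase that comes to 78.4 kcal/mol. As the calculation has it, going from B3LYP-D3(BJ)/def2-SVP to M06-2X/def2-TZVP//B3LYP-D3(BJ)/def2-SVP, in electronic energy in the gas phase, raises the barrier, counted from the minimum at the reactant end of the path, by 4.4 kcal/mol. The methane and its partner then lie at a reaction energy in electronic energy between the minima at the two ends of the path at M06-2X/def2-TZVP//B3LYP-D3(BJ)/def2-SVP in the gas phase that comes to 48.1 kcal/mol.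

Then the third level, where the calculation gives a barrier in electronic energy above the minimum at the reactant end of the path at ωB97M-V/def2-TZVP//B3LYP-D3(BJ)/def2-SVP in the gas phase that comes to 78.1 kcal/mol. By the calculation, going from B3LYP-D3(BJ)/def2-SVP to ωB97M-V/def2-TZVP//B3LYP-D3(BJ)/def2-SVP, in electronic energy in the gas phase, raises the barrier, counted from the minimum at the reactant end of the path, by 4.1 kcal/mol. For the products we obtain a reaction energy in electronic energy between the minima at the two ends of the path at ωB97M-V/def2-TZVP//B3LYP-D3(BJ)/def2-SVP in the gas phase that comes to 46.5 kcal/mol.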